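A: How high is the barrier when this ring leaves its resting shape?

B: Start from the drawing. `C=CC(=O)Nc1cc(C(=O)NCc2c[n:2]([C@H:7]3[C@H:1]([O:4]C)[CH2:3][CH2:5][CH2:6][CH2:8]3)nn2)cc(-c2n[nH]c3ccccc23)c1` both geometries and energies were produced by a neural network potential named OrbMol v2.

A: The moving part is the ring C7-C8-C6-C5-C3-C1. C7 and C1 are bonded to each other; C7 carries the triazole through N2, and C1 carries the methoxy through O4. The remaining ring carbons are methylene groups.

B: No bond forms or breaks: this is a cyclohexane ring passing out of its chair. Beyond the triazole, a methylene leads to an amide nitrogen, and the amide carbonyl sits on a benzene ring that also bears an indazole and an acrylamide.

A: How do the substituents stand at the start?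

B: In the chair, N2 on C7 is equatorial and O4 on C1 is equatorial.

A: And what shapes bound this step?

B: From the chair the ring goes over to a twist-boat.

B: The forecaster saw only the drawing and the motion, and it began from the comfort of the starting ring. It judged that neither substituent suffered axial crowding, so the motion had to pay nearly the full price of an unsubstituted ring: eclipsing as one end of the chair flattened into a half-chair-like crest, then partial relief on falling into the twist-boat. It thought the substituted bond C7-C1 mattered most, and that the flattening would take place along C3, C5, C6 and C8, leaving the torsion around C7-C1 near gauche. That route pointed to a barrier near the parent value, perhaps a little above it, as ring substituents stiffen torsions. It saw no serious new clash in the twist-boat, where both groups could sit pseudo-equatorial, the triazole could rotate away and the methoxy could reorient. It treated the distant amide and indazole portion as a spectator, and it took this relaxation to soften the end state a little.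

A: What did the calculation find?

B: Values are gas-phase electronic energy, counted from the first minimum. The path crosses a saddle point 10.5 kcal/mol above the start. The path was traced from a single starting conformer. On the barrier the forecaster named 10.9 kcal/mol, which is 0.4 kcal/mol too high.

A: Where does the step end?

B: The end lies 5.2 kcal/mol above the start. The guess for end minus start, 5.8 kcal/mol, ended up 0.6 kcal/mol too high. The twist-boat holds a barrier of 5.3 kcal/mol for the way back.

A: What does the ring itself do along the path?

B: The total pucker of the ring goes from 0.57 Å in the chair to 0.59 Å at the transition state and to 0.78 Å in the twist-boat. The other chair lies beyond this step and was left out.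

A: What stands behind these energies?

B: The potential stands in for ωB97M-V/def2-TZVPD.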